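Question: what does the step `C/[CH:2]=[N:4]\[C:7](C)=[C:1](/N)O>>C[CH:2]1[N:4]=[C:7](C)[C:1]1(N)O` do to its bonds, and what barrier does the calculation give for it? C1 bears an amino group and a hydroxyl group, its neighbour C7 bears a methyl group, C2 at the other end of the chain bears a methyl group and a hydrogen, and N4 between C2 and C7 bears no substituent. The steps classed with this one are steps that start from one molecule, taken from a public data set and computed anew; they share one pattern of bonds with it: a carbon-carbon bond forms, a carbon-nitrogen single bond becomes a double bond, a carbon-carbon double bond becomes a single bond and a carbon-nitrogen double bond becomes a single bond. For the class it counts which bonds change and which of them share an atom, nothing else in the molecule; no member has more than 10 non-hydrogen atoms. The reactant is an open chain of C2, N4, C7 and C1, with double bonds at C2-N4 and C1-C7 and a single bond at C7-N4 between them. C1 and C2 are the two ends of this chain, and they are not bonded to each other. The new bond C1-C2 forms between these ends. C1-C7 drops to a single bond. C7-N4 rises to a double bond. C2-N4 drops to a single bond. At the saddle point the reacting atoms form a ring of four atoms. The product `C[C:7]1=[N:4][CH:2](C)[C:1]1(N)O` is a four-membered ring of C1, C2, N4 and C7, in which C1 now bears its amino and hydroxyl groups on a ring carbon and C2 is bonded to both C1 and N4. Both barriers are electronic energies in the gas phase, counted from the minimum at the reactant end of the path, on geometries from B3LYP-D3(BJ)/def2-SVP. 42.5 kcal/mol at B3LYP-D3(BJ)/def2-SVP, 42.1 kcal/mol at ωB97M-V/def2-TZVP: this step's barrier moves by -0.4 kcal/mol between the two. That move has a median of -0.8 kcal/mol in its class (289 steps computed alike) and runs from -3.4 kcal/mol to +0.7 kcal/mol in eight of ten: this step lies inside that span. A median move of -0.8 kcal/mol is less than the scatter around it: the allowance counts for more than the median; what carries over to a next step computed alike is the barrier at B3LYP-D3(BJ)/def2-SVP plus the class's median, with an allowance of 2.6 kcal/mol, as an estimate of the barrier at ωB97M-V/def2-TZVP: of the steps counted, eight of ten or more bear that out. With nothing added this step's barriers at B3LYP-D3(BJ)/def2-SVP and at ωB97M-V/def2-TZVP lie 0.4 kcal/mol apart; with the median added the sum reads 41.7 kcal/mol and misses by 0.4 kcal/mol: within the allowance. The 289 steps counted include this step.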